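The first thought on seeing these two molecules would be to sort their atoms into a four-atom part and a two-atom part. The step as drawn runs `C[C:6](=[O:2])/[CH:7]=[CH:1]/Cl.CCO[C:5](C)=[CH2:8]>>CCO[C@:5]1(C)[O:2][C:6](C)=[CH:7][C@@H:1](Cl)[CH2:8]1`.

As drawn, from left to right, this step is a hetero-Diels-Alder reaction of a heterodiene with an alkene.

Partner A is `C[C:6](=[O:2])/[CH:7]=[CH:1]/Cl`, which bears C1, O2, C6 and C7, and partner B is `[CH2:8]=[C:5](C)OCC`, which bears C5 and C8.

Reading the drawing the way one reads any scheme, start with partner A. C6 is a carbonyl carbon carrying a methyl group, C7 is the alkene carbon next to it, and C1 is the alkene carbon that carries the chlorine. In partner B, C5 carries an ethoxy group and a methyl group, and C8 is the methylene end of the alkene. Two bonds form, C1-C8 and O2-C5. C7-C6 rises to a double bond. C1-C7, C6-O2 and C8-C5 each drop to a single bond. The product ring holds six atoms, O2, C5, C8, C1, C7 and C6, and the chlorine stays on C1.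

The forecaster reasoned that the ethoxy group would push up the filled orbital of partner B and concentrate it on C8. It reasoned that the carbonyl group would pull down the empty orbital of partner A and concentrate it on C1. The forecaster concluded that C1-C8 should form well ahead of O2-C5. It argued that O2 would be a poor donor and that C5 would already be settled by its ethoxy oxygen and its methyl group. The forecaster pictured a short carbon-carbon contact beside a long carbon-oxygen contact. The forecaster judged that the activated partners would bring the barrier down. It expected the lost conjugation in partner B and the poor overlap at the long contact to push the barrier back up. The forecaster guessed a value for that barrier and a value for each of the two contacts. It concluded that the transition state would be early. It reasoned that C1-C8 should be well formed and that O2-C5 should be hardly begun. It thought the ring would still be far from its final shape.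

Now to the calculation, and to the two new bonds at the saddle point. The optimised structure has C1-C8 measuring 1.98 Å at the transition state, and the forecast of 2.05 Å for C1-C8 came out 0.07 Å too long, which counts as a hit. The other contact comes out as O2-C5 measuring 2.57 Å, and the forecast of 2.70 Å for O2-C5 came out 0.13 Å too long, which counts as a hit. For scale, the finished ring has C1-C8 measuring 1.52 Å at the product end of the path and O2-C5 measuring 1.44 Å.

A ruler is one way to follow a bond, and the electrons are another. Lengths aside, by bond order is meant the Wiberg bond order in the IAO basis, by charge the IAO charge, at B3LYP-D3(BJ)/def2-SVP. The forming bonds show a bond order of 0.51 for C1-C8 at the transition state and a bond order of 0.11 for O2-C5. The bonds of partner A stand at a bond order of 1.30 for C7-C6, a bond order of 1.35 for C1-C7 and a bond order of 1.54 for C6-O2. The old alkene of partner B has a bond order of 1.36 for C8-C5.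

How far has each new bond come? C1-C8 has made 51% of its change in bond order, and O2-C5 has made 12% of its change in bond order. On average the two forming bonds stand at 31% of their change in bond order. The calculation also gives a synchronicity of 0.38 at the transition state. On where the saddle point stands along the path, the blind forecast that the transition state would be early holds: the transition state is early. Along the path C1-C8 changes before O2-C5, and the path has a single stage.

Next comes the traffic of electrons between the two molecules. Partner B has given up 0.34 e of charge at the transition state, and partner A has taken up 0.34 e of charge at the transition state. The carbonyl oxygen shows O2 with a charge of -0.44 e at the reactant end of the path and O2 with a charge of -0.55 e at the transition state. On the other side of the forming ring stands C5 with a charge of 0.22 e at the reactant end of the path and C5 with a charge of 0.32 e at the transition state. For the frontier orbitals of the separate molecules, the gap from the HOMO of partner B to the LUMO of partner A at B3LYP-D3(BJ)/def2-SVP, 4.1 eV, is smaller than the gap from the HOMO of partner A to the LUMO of partner B at B3LYP-D3(BJ)/def2-SVP, 7.9 eV.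

What remains is the energy, the part a chemist planning a reaction asks about. For these figures, unless something else is named, an energy here is an electronic energy at ωB97M-V/def2-TZVP on geometries from B3LYP-D3(BJ)/def2-SVP in the gas phase and a barrier is counted from the separated molecules. The path computed for this step runs through the endo saddle point. Endo and exo go by the alkene's methyl group here, and not by its ether group. Over the whole step the calculation gives a reaction energy that comes to -34.7 kcal/mol in electronic energy between the separate, relaxed molecules of the two sides at ωB97M-V/def2-TZVP//B3LYP-D3(BJ)/def2-SVP in the gas phase. The climb can be taken apart into the cost of bending each partner and the attraction between them: the 17.8 kcal/mol of electronic energy to distort partner A, the 14.9 kcal/mol of electronic energy to distort partner B and the electronic interaction energy of -20.2 kcal/mol between them add up to the barrier of 12.5 kcal/mol in electronic energy above the separated molecules at B3LYP-D3(BJ)/def2-SVP in the gas phase. The last energy is a barrier of 19.8 kcal/mol in electronic energy above the separated molecules at ωB97M-V/def2-TZVP//B3LYP-D3(BJ)/def2-SVP in the gas phase. The blind forecast of 20.0 kcal/mol for the barrier in electronic energy above the separated molecules at ωB97M-V/def2-TZVP//B3LYP-D3(BJ)/def2-SVP in the gas phase came out 0.2 kcal/mol too high, which counts as a hit.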